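`C1CCCCc2c1c(C(=[O:1])Nc1ncccc1)[c:2]([s:7]2)[NH:3][C:5](=[O:6])[c:4]1nc2nc(C)cc(-c3ccccc3)n2[n:8]1`

The carbonyl carbon C5 carries the triazole carbon C4 of a fused triazolopyrimidine with methyl and phenyl groups on its pyrimidine ring. The nitrogen N3 carries H3 and the thiophene carbon C2, and that thiophene, fused to a saturated carbocycle, bears on its neighbouring carbon a further amide whose nitrogen holds a pyridyl ring.

`C1CCCCc2c1c(C(=[O:1])Nc1ncccc1)[c:2]([s:7]2)[NH:3][C:5](=[O:6])[c:4]1nc2nc(C)cc(-c3ccccc3)n2[n:8]1`

The moving part is the bond C5-N3, which links these two halves. No bond forms or breaks: this is a rotation about the bond from carbon to nitrogen of an N-aryl amide. Before the turn H3 stands on the side of O6, and after the turn C2 does. The neural network potential OrbMol v2 provided both geometries and energies.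

The forecaster read the start as the unusual cis form of a secondary amide, with the thiophene pushed against triazole carbon C4 in a way that crowded the two rings and cost planarity. The forecaster also noted that the repulsion between the lone pairs of O6 and the ring nitrogen found no relief from any contact with H3. At the end the forecaster saw the normal arrangement, with O6 near sulfur S7 in a favourable contact and H3 pointing toward N8 while still reaching O1, and placed that flat, conjugated form well below the start. For the barrier the forecaster weighed two opposing pulls: the thiophene, bearing its carbonyl substituent, competed for the nitrogen lone pair, while the electron-poor triazole on the carbonyl strengthened the demand on nitrogen. The forecaster estimated the climb from the stable side first and then subtracted the gap between the minima to reach the climb from the strained start. At the transition state the forecaster pictured the lone pair leaving the carbonyl, the nitrogen pyramidalising and C5-N3 lengthening.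

Gas-phase electronic energy is meant, counted from the starting minimum, unless noted. The step passes over a saddle point 6.8 kcal/mol above the start in electronic energy and carries a barrier of 8.1 kcal/mol in free energy at 298 K, low modes treated after Grimme. The barrier is that of one initial conformer. On the barrier in electronic energy the forecaster offered 10.5 kcal/mol, which is 3.7 kcal/mol too high. The second minimum sits 7.3 kcal/mol below the first in electronic energy. The guess for the end minus the start in electronic energy, -6.5 kcal/mol, turned out 0.8 kcal/mol too high. The free energy of the step at 298 K comes to -7.1 kcal/mol. The same pair of minima gives 14.1 kcal/mol in electronic energy for the reverse step.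

Attention then passes to the axis itself. Before the turn C5-N3 is 1.37 Å, at the saddle point 1.44 Å, after the turn 1.36 Å, and the guess for the axis at the saddle point, 1.43 Å, turned out 0.01 Å too short. The forecast's picture of the nitrogen can be followed in the next readings. The angle sum at N3 goes from 359° before the turn to about 335° in the transition state and to 360° after the turn. At the saddle point both groups on N3 lean away from O6, one on each face of the carbonyl plane. At the transition state the dihedral angle O6-C5-N3-H3 comes to 122°; it is about 10° before the turn and about 180° after the turn. The dihedral angle O6-C5-N3-C2 moves from about 180° before the turn to -114° in the transition structure and to about 0° after the turn.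

The path of H3 reads from two contacts. Before the turn the distance H3···N8 is 3.9 Å, at the saddle point 2.7 Å, after the turn 2.3 Å, and the distance H3···O1 goes from 3.1 Å before the turn to 1.9 Å in the transition structure and to 1.9 Å after the turn. Two further axes take part. A turn about C4-C5 comes with the motion, and N3-C2 turns as well on the way. The departure from flat about N3-C2 passes from about 85° through about 40° in the transition structure to about 5°. Only one of the two paths over the top was calculated. C5-C4 reads 1.50 Å at the transition state, against 1.51 Å before the turn and 1.50 Å after the turn. The potential approximates ωB97M-V in def2-TZVPD.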